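I start with the drawing: `COC(=O)Oc1ccc([C:5]#[N+:8][S-:4])cc1.Cl[C:1]#[CH:3]>>COC(=O)Oc1ccc(-[c:5]2[n:8][s:4][cH:3][c:1]2Cl)cc1`. I read the left side. C5 carries a benzene ring, and the ring position para to C5 carries the methyl carbonate group. C5 is triply bonded to N8. N8 sits between C5 and S4, with the formal plus charge on N8 and the formal minus charge on S4. S4 carries nothing else. Now the small partner. C1 carries the chlorine atom and C3 carries the hydrogen atom. The two ends of this triple bond differ, so I note which end goes where: C5 meets C1, and S4 meets C3. Two bonds form, C5-C1 and S4-C3. The right side of the drawing has a new ring of five atoms. Going round it I pass C5, N8, S4, C3 and C1, and back to C5. The chlorine stays on C1 and the aryl group stays on C5. The hydrogen stays on C3, next to S4. C5-N8 and C1-C3 are triple on the left and lie inside the ring on the right.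

As drawn, from left to right, this step is a 1,3-dipolar cycloaddition of a nitrile sulfide to an alkyne.

Three things are open for me: the place of the transition state, the height of the barrier, and the energy between the two ends of the path. I fix my terms now: barriers are counted from the complex of the two partners; unless something else is named they are given in electronic energy, in the gas phase, at B3LYP-D3(BJ)/def2-SVP. Also, by bond order is meant the Wiberg bond order in the IAO basis.

I walk the path from the reactant end. The atoms to watch are C5 and C1, and S4 and C3. How far apart do these pairs stand near the start of the stretch? At 1% of the stretch of the path in which the bonds change the electronic energy at B3LYP-D3(BJ)/def2-SVP in the gas phase is 11.4 kcal/mol above the complex of the two partners, with C5-C1 at 2.71 Å (bond order 0.05), S4-C3 at 2.85 Å (0.08).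

Now the top of the climb. Where does the transition state lie? The transition state comes at 23% of the stretch of the path in which the bonds change. Judged by how far the bond changes have come, the transition state is early. How high is the barrier? The calculation gives a 16.2 kcal/mol barrier in electronic energy above the complex of the two partners at B3LYP-D3(BJ)/def2-SVP in the gas phase. Beside it stands a 19.0 kcal/mol barrier in electronic energy above the complex of the two partners at ωB97M-V/def2-TZVP//B3LYP-D3(BJ)/def2-SVP in the gas phase. Along the path the bonds change in one stage.

I cross to the far side of the barrier and keep my eye on the same two bonds. How do C5-C1 and S4-C3 look out there? At 77% of the stretch of the path in which the bonds change the electronic energy at B3LYP-D3(BJ)/def2-SVP in the gas phase is 38.9 kcal/mol below the complex of the two partners, with C5-C1 at 1.57 Å (bond order 1.03), S4-C3 at 2.18 Å (0.93). At 77% of that stretch the path is not yet at its end: the energy there lies 37.1 kcal/mol above the minimum at the product end of the path. The calculation assigns the step a -76.0 kcal/mol reaction energy in electronic energy between the minima at the two ends of the path at B3LYP-D3(BJ)/def2-SVP in the gas phase. With the geometries unchanged, a better level, ωB97M-V/def2-TZVP, gives this step a reaction energy of -83.8 kcal/mol.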